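`[CH:1]#[N+:5][CH2-:6].CNC(=O)[CH:9]=[CH2:3]>>CNC(=O)[C@H:9]1[CH2:6][N:5]=[CH:1][CH2:3]1`

`[CH:1]#[N+:5][CH2-:6].N#CC[CH:9]=[CH2:3]>>N#CC[C@@H:9]1[CH2:6][N:5]=[CH:1][CH2:3]1`

One class holds both reactions shown: taken from left to right as drawn, either one is a 1,3-dipolar cycloaddition of a nitrile ylide to an alkene.

The two structures differ in one group on C9: a methylcarbamoyl group in the methylcarbamoyl member, a cyanomethyl group in the cyanomethyl member. On each left-hand side stand two molecules, the nitrile ylide and an alkene bearing that group; each right-hand side is one molecule, a five-membered ring holding a carbon-nitrogen double bond. The ring has two bonds that the left-hand side lacks: C1-C3 forms and C6-C9 forms. C3-C9 drops to a single bond, and the carbon-nitrogen triple bond of the ylide is gone, along with its formal charges. The group sits directly on C9 on both sides: on the left-hand side on an alkene carbon, on the right-hand side on the ring carbon that carries the new bond C6-C9. The methylcarbamoyl group is attached through its carbonyl carbon, the cyanomethyl group through a methylene carbon that separates the cyano group from C9.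

A difference of 1.0 kcal/mol or less is too close to call; above that, the lower reaction energy is the more negative or less positive one; structures are not part of the comparison: reactants and products are the gas-phase ones in both media; either member's reaction energy is a difference between the separate, relaxed molecules of the two sides: right-hand side less left-hand side; the level B3LYP-D3(BJ)/def2-SVP and electronic energy are common to the four reaction energies.

The methylcarbamoyl member has a reaction energy of -70.5 kcal/mol in the gas phase, the cyanomethyl member one of -71.3 kcal/mol; neither is named as the lower, since 0.8 kcal/mol is too close to call.

The methylcarbamoyl member's reaction energy in a conductor-like polarizable continuum model of toluene amounts to -70.1 kcal/mol, the cyanomethyl member's to -71.2 kcal/mol; the cyanomethyl member's reaction energy is the lower of the two, by 1.1 kcal/mol.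

Subtracting the methylcarbamoyl member's reaction energy from the cyanomethyl member's gives the energy of a formal exchange: the cyanomethyl member's reaction forwards, the methylcarbamoyl member's backwards.

On going from the gas phase to the conductor-like model of toluene the reaction energy of the methylcarbamoyl member shifts by +0.4 kcal/mol, the one of the cyanomethyl member by +0.1 kcal/mol; with its sign, the difference is -0.8 kcal/mol before and -1.1 kcal/mol after the change, 0.3 kcal/mol apart.

For this class the count runs over 328 pairs, which draw on 315 reactions: the median shift of a reaction energy is 0.3 kcal/mol in size, the median change of a difference 0.2 kcal/mol; eight in ten differences change by 0.3 kcal/mol or less; a lower member can be named in the gas phase in 225 pairs: in the conductor-like model of toluene the same member is lower in 220, the other in none, and the call is too close in 5; this pair was itself counted for the class.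

Looking ahead to the next pair of this class, estimate the difference in the conductor-like model of toluene by the one in the gas phase; eight times out of ten the two lie within 0.3 kcal/mol; in 220 of the 225 ranked pairs the lower member stays the same; a difference changes by 0.2 kcal/mol in the median, a reaction energy on its own shifts by 0.3 kcal/mol: more, though not twice as much; the 0.3 kcal/mol reflects how the differences scatter, not how accurate the continuum model is.

The rule, applied to this pair, misses by 0.3 kcal/mol, within the 0.3 kcal/mol allowed; in the gas phase no lower member can be named, while in the conductor-like model of toluene the cyanomethyl member lies lower.

How often such an estimate holds was counted on some computed cases of the class; for further cases it may hold less often.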